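`CC(C)[S@:9](=[O:1])[S:4][CH2:8]c1ccc(C#N)cc1`

I have to make H8-O1 and break H8-C8 and S4-S9 in `CC(C)[S@:9](=[O:1])[S:4][CH2:8]c1ccc(C#N)cc1>>CC(C)[S:9][OH:1].N#Cc1ccc([CH:8]=[S:4])cc1`. H8 leaves C8 and ends on O1. S4 stays on C8, and C8-S4 rises to a double bond. O1 stays on S9, and S9-O1 drops to a single bond. The isopropyl group stays on S9, and the ring with its cyano group stays on C8. The step drawn here, read from left to right, is a syn elimination of a thiosulfinate over five centres, giving a thiocarbonyl compound and a sulfenic acid.

At the saddle point the reacting atoms H8, O1, S9, S4 and C8 form a ring of five atoms. I locate that saddle point and the minima on both sides at B3LYP-D3(BJ)/def2-SVP, in gas phase. Every other level is a single point on those geometries. Two questions are open. How far does the barrier differ from level to level? And how high is it at each one?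

I fix the convention now: unless the sentence names something else, read every energy as electronic energy at B3LYP-D3(BJ)/def2-SVP in the gas phase and every barrier as measured from the reactant at its lowest located minimum.

I start with the shifts, and with the geometry's own level: at B3LYP-D3(BJ)/def2-SVP, in electronic energy, the D3(BJ) dispersion term raises the barrier, counted from the reactant at its lowest located minimum, by 1.9 kcal/mol. Now I keep the basis set and change the functional: set against B3LYP-D3(BJ)/def2-SVP, PBE0-D3(BJ)/def2-SVP//B3LYP-D3(BJ)/def2-SVP moves the barrier, counted from the reactant at its lowest located minimum, by 0.3 kcal/mol: the two values count as about the same; both barriers are in electronic energy in the gas phase. The next level changes both functional and basis set: set against B3LYP-D3(BJ)/def2-SVP, M06-2X/6-31G(d)//B3LYP-D3(BJ)/def2-SVP raises the barrier, counted from the reactant at its lowest located minimum, by 5.1 kcal/mol; both barriers are in electronic energy in the gas phase. The last two levels share a functional. I take the one on the geometry's basis set: set against B3LYP-D3(BJ)/def2-SVP, ωB97X-D/def2-SVP//B3LYP-D3(BJ)/def2-SVP raises the barrier, counted from the reactant at its lowest located minimum, by 3.5 kcal/mol; both barriers are in electronic energy in the gas phase. Then I take the one on the other basis set: set against B3LYP-D3(BJ)/def2-SVP, ωB97X-D/6-311+G(d,p)//B3LYP-D3(BJ)/def2-SVP raises the barrier, counted from the reactant at its lowest located minimum, by 7.0 kcal/mol; both barriers are in electronic energy in the gas phase.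

Now the barriers, in the same order. How high does the saddle point stand? The geometry's own level shows a 14.7 kcal/mol barrier at B3LYP-D3(BJ)/def2-SVP in the gas phase, in electronic energy, above the reactant at its lowest located minimum. With the dispersion term taken off, I get a 12.8 kcal/mol barrier at B3LYP/def2-SVP//B3LYP-D3(BJ)/def2-SVP in the gas phase, in electronic energy, above the reactant at its lowest located minimum. The next level on this basis set has a 14.4 kcal/mol barrier at PBE0-D3(BJ)/def2-SVP//B3LYP-D3(BJ)/def2-SVP in the gas phase, in electronic energy, above the reactant at its lowest located minimum. The level that changes both shows a 19.8 kcal/mol barrier at M06-2X/6-31G(d)//B3LYP-D3(BJ)/def2-SVP in the gas phase, in electronic energy, above the reactant at its lowest located minimum. The shared functional brings an 18.2 kcal/mol barrier at ωB97X-D/def2-SVP//B3LYP-D3(BJ)/def2-SVP in the gas phase, in electronic energy, above the reactant at its lowest located minimum. On its other basis set I read a 21.7 kcal/mol barrier at ωB97X-D/6-311+G(d,p)//B3LYP-D3(BJ)/def2-SVP in the gas phase, in electronic energy, above the reactant at its lowest located minimum.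

One question remains. What energy lies between the reactant and the two separate products? I keep the same order of levels. The geometry's own level has a reaction energy of 15.8 kcal/mol at B3LYP-D3(BJ)/def2-SVP in the gas phase, in electronic energy, between the separate, relaxed molecules of the two sides. With the dispersion term taken off, the calculation has a reaction energy of 5.9 kcal/mol at B3LYP/def2-SVP//B3LYP-D3(BJ)/def2-SVP in the gas phase, in electronic energy, between the separate, relaxed molecules of the two sides. The next level on this basis set brings a reaction energy of 18.7 kcal/mol at PBE0-D3(BJ)/def2-SVP//B3LYP-D3(BJ)/def2-SVP in the gas phase, in electronic energy, between the separate, relaxed molecules of the two sides. The level that changes both shows a reaction energy of 13.9 kcal/mol at M06-2X/6-31G(d)//B3LYP-D3(BJ)/def2-SVP in the gas phase, in electronic energy, between the separate, relaxed molecules of the two sides. The shared functional has a reaction energy of 13.8 kcal/mol at ωB97X-D/def2-SVP//B3LYP-D3(BJ)/def2-SVP in the gas phase, in electronic energy, between the separate, relaxed molecules of the two sides. On its other basis set I end with a reaction energy of 13.3 kcal/mol at ωB97X-D/6-311+G(d,p)//B3LYP-D3(BJ)/def2-SVP in the gas phase, in electronic energy, between the separate, relaxed molecules of the two sides. Outside that comparison, ωB97M-V/def2-TZVP, which benchmarks usually find more accurate, gives this step a barrier of 25.2 kcal/mol and a reaction energy of +21.4 kcal/mol on the same geometries.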